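The bonds that have to break in `O=[C:5]1[CH2:3]/[C:7](=C\c2ccncc2)[O:4]1>>O=[C:5]=[O:4].C(c1ccncc1)=[C:7]=[CH2:3]` are C3-C5 and O4-C7, and no pair of atoms that starts unbonded ends up bonded. As drawn, from left to right, this step is a loss of carbon dioxide from a 4-alkylidene beta-lactone to an allene. The reactant `O=[C:5]1[CH2:3]/[C:7](=C\c2ccncc2)[O:4]1` holds a four-membered ring of C3, C5, O4 and C7. C5 is the lactone carbonyl carbon: it carries an exocyclic oxygen by a double bond and is singly bonded to the ring oxygen O4 and to C3. C3 is a methylene carbon with two hydrogens. C7 has no hydrogen; it is bonded to C3 and O4 and, by an exocyclic double bond, to a methine carbon bearing a pyridine ring, attached para to the ring nitrogen. The two breaking bonds lie opposite each other in the ring, which divides it into two fragments. In one, C5-O4 rises to a double bond, and C5 with its two oxygens departs as `O=C=O`. In the other, C3-C7 rises to a double bond, and in `[CH2:3]=[C:7]=Cc1ccncc1` C7 stands between two double bonds, one to the terminal carbon C3 and one to the methine carbon.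

Nothing was optimised in a solvent model: the gas-phase geometries are kept, and the energy in such a model is computed on them as they are; every barrier here is an electronic energy at B3LYP-D3(BJ)/def2-SVP; every barrier is taken from the reactant at its lowest located minimum. For this step a barrier of 49.8 kcal/mol in the gas phase stands beside one of 48.6 kcal/mol in a conductor-like polarizable continuum model of acetonitrile; that makes a shift of -1.2 kcal/mol. In the class as counted, 60 steps, this change of medium moves the barrier by -2.1 kcal/mol in the median; -3.6 kcal/mol to -0.5 kcal/mol covers eight of ten steps; this step, itself counted, lies within that span. Should a further step of the class come up, its barrier in the gas phase less 2.1 kcal/mol stands for the one in the conductor-like model of acetonitrile; the margin that goes with the estimate is 1.6 kcal/mol, the span's greatest distance from the median; what the margin covers is the shift's spread among the counted steps, not a model's error; with 1.6 kcal/mol of margin on 2.1 kcal/mol, eight cases of ten share the sign of the shift, while its size runs from -3.6 kcal/mol to -0.5 kcal/mol. Worked through for this step, 49.8 kcal/mol less 2.1 kcal/mol equals 47.7 kcal/mol, and the calculation in the conductor-like model of acetonitrile has 48.6 kcal/mol, so that 0.9 kcal/mol lies between the two, inside the margin; the barrier in the gas phase, left as it is, lies 1.2 kcal/mol from the value computed in the conductor-like model of acetonitrile.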